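Here is the step you asked about: `[Au+:6]<-1(<-[P:5](C(C)(C)C)(C(C)(C)C)C)<-[C:1](CN[C:4](CCNC(=O)[C@H](O)CCO)=[O:2])#[CH:3]1>>[Au:6](/[CH:3]=[C:1]1/[O:2][C:4](CCNC(=O)[C@H](O)CCO)=[NH+]C1)<-[P:5](C(C)(C)C)(C(C)(C)C)C`. Start at the far end of the side chain, at the primary alcohol. Walk through a pair of methylene groups to the carbon bearing a hydroxyl group, then on to an amide carbonyl and its nitrogen. Another pair of methylene groups leads to C4, the carbon of a second amide, and O2 sits on C4. The nitrogen of that amide carries a methylene group, and this leads to C1. A triple bond joins C1 to C3, the terminal alkyne carbon, and both alkyne carbons hold Au6 side-on. The ligands of Au6 at the start include di-tert-butylmethylphosphine. The neural network potential OrbMol v2 produced the geometries and energies.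

Which atoms move when the drawing changes? As the drawing has it, C1-O2 forms while Au6-C1 breaks. What happens here is the closure of a five-membered ring by an amide oxygen on a gold-bound alkyne. The new ring holds C1, O2, C4, the amide nitrogen and the methylene carbon. At the end of the drawing, C4 has a single bond to O2 and a double bond to that protonated nitrogen, C1 has a double bond to C3, and C3 carries Au6 and a hydrogen. This is a single step of the cycle, from a complex taken as formed.

The drawing leaves the path itself open, and questions help here. How far has the ring bond come at the top of the path? C1-O2 is 2.01 Å at the saddle and 1.47 Å after the step. How does gold let go of C1? Au6-C1 runs from 2.36 Å through 2.73 Å at the saddle to 3.02 Å. What happens to its hold on C3? Au6-C3 stands at 2.12 Å at the saddle point, against 2.23 Å before the step and 2.06 Å after the step. What do the alkyne and the carbonyl do meanwhile? C3-C1 measures 1.25 Å in the transition structure, against 1.22 Å before the step and 1.31 Å after the step. O2-C4 is 1.24 Å in the transition state, against 1.21 Å before the step and 1.29 Å after the step. And what do the angles around gold do? Before the step the angle Au6-C3-C1 is 81°, at the transition state 105°, after the step 126°. At the transition state the angle P5-Au6-C3 is 175°, after the step 178°.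

What does all this cost in energy? OrbMol v2 imitates ωB97M-V/def2-TZVPD, and a small network taught at this level on similar steps corrected the electronic energies. The whole is a singly charged cation, taken without a counterion. Counting starts at the starting form, in gas-phase electronic energy. The step crosses a barrier that comes to 7.7 kcal/mol. The path began from a single initial conformer. The end lies 6.9 kcal/mol below the start, and the end form sits behind a return barrier of 14.6 kcal/mol.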